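The bonds to account for in `C[Si](C)(C)[C:5](/[CH:9]=[CH:3]\[CH3:1])=[CH:4]\C>>C[Si](C)(C)/[C:5](=[CH:9]/[CH:3]=[CH2:1])[CH2:4]C` are H1-C1, which breaks, and H1-C4, which forms. The step drawn here, read from left to right, is a [1,5]-sigmatropic hydrogen shift. In the reactant `[CH3:1]/[CH:3]=[CH:9]\[C:5](=[CH:4]\C)[Si](C)(C)C`, C1 is a methyl carbon that carries H1 and is joined to C3. C3 is double-bonded to C9, and C9 is joined to C5. C5 bears the trimethylsilyl group and is double-bonded to C4, and C4 carries a methyl group of its own. Three carbons, C3, C9 and C5, stand between the carbon that gives up H1 and the carbon that takes it. In the product `[CH2:1]=[CH:3]/[CH:9]=[C:5](\[CH2:4]C)[Si](C)(C)C`, C1 is a methylene end double-bonded to C3, C3 is joined to C9, C9 is double-bonded to C5, and C4 is a saturated carbon holding the former H1, its methyl group and C5. Read along the chain, C1-C3 rises to a double bond, C3-C9 drops to a single bond, C9-C5 rises to a double bond and C5-C4 drops to a single bond. The trimethylsilyl group stays on C5 throughout.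

Two conventions come in here, for the path that carries H1 across. Here by bond order is meant the Wiberg bond order in the IAO basis. Throughout, the setting, unless another is named: electronic energy, B3LYP-D3(BJ)/def2-SVP, the gas phase, with a barrier measured from the minimum at the reactant end of the path. Take H1 with C1 and C4: the point at 24% of the stretch of the path in which the bonds change has an electronic energy at B3LYP-D3(BJ)/def2-SVP in the gas phase of 23.5 kcal/mol above the minimum at the reactant end of the path, with 1.77 Å for H1-C4 (bond order 0.13), 1.15 Å for H1-C1 (0.81).

Where on the path does the transition state lie? The transition state is reached at 45% of the stretch of the path in which the bonds change. How high does it stand? The calculation gives a 33.6 kcal/mol barrier in electronic energy above the minimum at the reactant end of the path at B3LYP-D3(BJ)/def2-SVP in the gas phase. Beside it stands a 38.0 kcal/mol barrier in electronic energy above the minimum at the reactant end of the path at ωB97M-V/def2-TZVP//B3LYP-D3(BJ)/def2-SVP in the gas phase.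

Do H1-C1 and H1-C4 change one after the other, or as a pair? Along the path H1-C1 and H1-C4 change together. Along the path the bonds change in one stage. How far have these two bonds moved at the transition state? At the transition state the two forming and breaking bonds stand, on average, at 51% of their change in bond order; under 40% counts as early and over 60% as late, so it is central; the per cent of the stretch measures something else, the place on the way. And which of H1-C1 and H1-C4 has come further there? H1-C1 and H1-C4 are about equally far along at the transition state.

Beyond the transition state, H1-C4 and H1-C1 remain the bonds to read: the point at 47% of the stretch of the path in which the bonds change has an electronic energy at B3LYP-D3(BJ)/def2-SVP in the gas phase of 33.2 kcal/mol above the minimum at the reactant end of the path, with 1.37 Å for H1-C4 (bond order 0.52), 1.48 Å for H1-C1 (0.40). From the point at 47% of that stretch the energy has 30.1 kcal/mol yet to fall to the minimum at the product end of the path. The step has a 3.1 kcal/mol reaction energy in electronic energy between the minima at the two ends of the path at B3LYP-D3(BJ)/def2-SVP in the gas phase.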